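Start and end share every bond and every ring, and one drawing serves for both: `c1c(O)[c:1](cc(c1)-c1ccccc1)[NH:4][C:2](=[O:5])[c:7]1sc2c([cH:3]1)cccc2`. Carbon C2 carries O5 and reaches the benzothiophene through C7, the ring carbon beside the sulfur. N4 carries H4 and joins C1 of a benzene ring, which has a hydroxyl on the neighbouring carbon and a phenyl group further round. The moving part is C2-N4.

The motion is a rotation around the bond from carbon to nitrogen in an N-aryl amide.

The side of O5 is held by H4 before the turn and by C1 after the turn.

The forecaster read the start as the strained cis form of a secondary amide, with the aryl ring and the benzothiophene crowding each other until at least one left conjugation. The end was taken as the ordinary trans form, and the step was judged downhill, chiefly through relief of that crowding. The ortho hydroxyl was thought to add a hydrogen bond to the carbonyl oxygen in the end form, a mild contact with the sulfur was allowed as extra help, and the distant phenyl group was given almost no role. The barrier was traced to breaking the donation of the nitrogen lone pair into the carbonyl. The aryl on nitrogen drew on that lone pair while the electron-rich heteroaryl fed the carbonyl, and both were taken to weaken the partial double bond. A weak contact from the hydroxyl to the freed lone pair at the saddle, plus counting from the strained start, trimmed the estimate further, and C2-N4 was pictured stretching as it lost its double-bond character.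

The source of the energies and geometries is a neural network potential, OrbMol v2.

The path runs from the first minimum across the saddle point to the second minimum.

The potential approximates ωB97M-V in def2-TZVPD.

Energies first, then geometry.

The measure is gas-phase electronic energy, from the starting minimum.

The path climbs to a saddle point 11.2 kcal/mol above the start.

The path was traced from one initial conformer.

For the barrier the forecast came to 12.0 kcal/mol, 0.8 kcal/mol too high. The second minimum sits 2.5 kcal/mol below the first. On the end minus the start the forecaster said -6.0 kcal/mol, which is 3.5 kcal/mol too low. The same summit gives a barrier of 13.7 kcal/mol for the way back.

How far does the axis stretch? At the transition state C2-N4 stands at 1.44 Å; it is 1.37 Å before the turn and 1.36 Å after the turn. The guess for the axis at the saddle point, 1.43 Å, ended up 0.01 Å too short.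

The torsions trace the turn itself. The dihedral angle O5-C2-N4-H4 is about 10° before the turn, 70° in the transition state and about 175° after the turn. At the saddle point the torsion O5-C2-N4-C1 comes to -61°; it is about -165° before the turn and about -5° after the turn. At the transition state H4 and C1 straddle the carbonyl plane and lean toward O5.

What does the nitrogen do on the way over? The total of the bond angles around N4 goes from 360° before the turn to about 340° in the transition state and to 360° after the turn.

The neighbouring bonds are worth a look too. C2-C7 is 1.49 Å before the turn, 1.47 Å at the saddle and 1.49 Å after the turn. C2-O5 is 1.21 Å before the turn, 1.20 Å in the transition structure and 1.22 Å after the turn.

The motion also reaches beyond the axis. The group joined through N4-C1 turns as well. C2-C7 turns as well on the way. Before the turn the twist about C2-C7 (zero when flat) is about 45°, at the transition state about 5°, after the turn about 15°.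

Only one of the two paths over the top was followed.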